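Same two molecules, four paths. I start from the diene `Br[C:5]([CH:1]=[CH2:9])=[CH2:6]` and the aldehyde `Clc1ccc(C[CH:4]=[O:8])cc1`, and every path begins with exactly this pair. The aldehyde offers C4 and O8. The diene offers its two ends, C6 and C9. The bromine stands on C5, next to C6, and C1 stands next to C9. That makes the two ends of the diene different, and two pairings open up.

One pairing is drawn here: `Br[C:5]([CH:1]=[CH2:9])=[CH2:6].Clc1ccc(C[CH:4]=[O:8])cc1>>Clc1ccc(C[C@@H:4]2[CH2:6][C:5](Br)=[CH:1][CH2:9][O:8]2)cc1`. In it C6-C4 forms and C9-O8 forms. C6 ends up bonded to C4, so the bromine-bearing C5 sits two bonds from C4 in the ring. This pairing carries the name meta.

The other pairing is this one: `Br[C:5]([CH:1]=[CH2:9])=[CH2:6].Clc1ccc(C[CH:4]=[O:8])cc1>>Clc1ccc(C[C@H:4]2[CH2:9][CH:1]=[C:5](Br)[CH2:6][O:8]2)cc1`. In it C9-C4 forms and C6-O8 forms. Now C6 ends up bonded to O8, so C5 sits two bonds from O8. This pairing carries the name para.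

Each pairing then comes under two names, exo and endo, with the same bonds made. That gives my four paths: exo meta, exo para, endo para, endo meta. At each transition state the reacting atoms form a ring of six atoms.

I read the rest off the drawings. Every product holds a ring of five carbons and one oxygen. The chlorobenzyl group stays on C4 throughout. C4-O8 drops to a single bond. C1-C5 rises to a double bond. C5-C6 and C1-C9 drop to single bonds.

The open questions are plain. How far have the two new bonds come at each transition state? What barrier does each path have? Can I separate the pairings? Can I separate exo from endo inside a pairing? Where do the products stand?

I need a yardstick for the bonds: by bond order is meant the Wiberg bond order in the IAO basis, at B3LYP-D3(BJ)/def2-SVP. I also fix the convention for the energies. Here the level is ωB97M-V/def2-TZVP//B3LYP-D3(BJ)/def2-SVP in the gas phase, energies are told in electronic energy and a barrier is measured from the separated molecules, save where something else is named.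

I take exo meta to begin with. C6-C4 has made 48% of its change in bond order at the transition state of the exo meta path, and C9-O8 has made 34% of its change in bond order. On average the two forming bonds stand at 41% of their change in bond order. I note a synchronicity of 0.83 at the transition state of the exo meta path. This path has a 23.1 kcal/mol barrier in electronic energy above the separated molecules at ωB97M-V/def2-TZVP//B3LYP-D3(BJ)/def2-SVP in the gas phase on the exo meta path.

I move to exo para, where the new bonds are the other pair. C9-C4 has made 46% of its change in bond order at the transition state of the exo para path, and C6-O8 has made 38% of its change in bond order. On average the two forming bonds stand at 42% of their change in bond order. Here I note a synchronicity of 0.90 at the transition state of the exo para path. The calculation assigns this path a 25.4 kcal/mol barrier in electronic energy above the separated molecules at ωB97M-V/def2-TZVP//B3LYP-D3(BJ)/def2-SVP in the gas phase on the exo para path.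

I stay with the para pairing and switch the name to endo. C9-C4 has made 48% of its change in bond order at the transition state of the endo para path, and C6-O8 has made 37% of its change in bond order. On average the two forming bonds stand at 42% of their change in bond order. This saddle point has a synchronicity of 0.87 at the transition state of the endo para path. The path comes to a 24.3 kcal/mol barrier in electronic energy above the separated molecules at ωB97M-V/def2-TZVP//B3LYP-D3(BJ)/def2-SVP in the gas phase on the endo para path.

That leaves endo meta, back with the bonds of the opening drawing. C6-C4 has made 46% of its change in bond order at the transition state of the endo meta path, and C9-O8 has made 36% of its change in bond order. On average the two forming bonds stand at 41% of their change in bond order. I write down a synchronicity of 0.89 at the transition state of the endo meta path. This path has a 23.4 kcal/mol barrier in electronic energy above the separated molecules at ωB97M-V/def2-TZVP//B3LYP-D3(BJ)/def2-SVP in the gas phase on the endo meta path.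

I now hold four barriers, and I set them against each other pair by pair. I begin with the two meta paths. The barrier in electronic energy above the separated molecules at ωB97M-V/def2-TZVP//B3LYP-D3(BJ)/def2-SVP in the gas phase of the exo meta path and that of the endo meta path lie 0.3 kcal/mol apart, which counts as about the same. The exo meta path and the endo meta path lie too close to name a winner.

I turn to the meta pairing against the para pairing, taking exo meta as the reference. Going from the exo meta path to the exo para path raises the barrier in electronic energy above the separated molecules at ωB97M-V/def2-TZVP//B3LYP-D3(BJ)/def2-SVP in the gas phase by 2.3 kcal/mol, from 23.1 kcal/mol to 25.4 kcal/mol. Going from the exo meta path to the endo para path raises the barrier in electronic energy above the separated molecules at ωB97M-V/def2-TZVP//B3LYP-D3(BJ)/def2-SVP in the gas phase by 1.2 kcal/mol, from 23.1 kcal/mol to 24.3 kcal/mol.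

What about exo and endo inside the para pairing? The barrier in electronic energy above the separated molecules at ωB97M-V/def2-TZVP//B3LYP-D3(BJ)/def2-SVP in the gas phase on the endo para path, 24.3 kcal/mol, is lower than that on the exo para path, 25.4 kcal/mol.

I look at the whole spread of the four. The highest barrier in electronic energy above the separated molecules at ωB97M-V/def2-TZVP//B3LYP-D3(BJ)/def2-SVP in the gas phase in the series is 25.4 kcal/mol, on the exo para path. Across the series I get a range of 2.3 kcal/mol between the lowest and the highest value of the barrier in electronic energy above the separated molecules at ωB97M-V/def2-TZVP//B3LYP-D3(BJ)/def2-SVP in the gas phase in the series.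

Where do the saddle points stand along their paths? The transition state is central in all four paths.

One question remains: the products. In rising order of the reaction energy in electronic energy between the separate, relaxed molecules of the two sides at ωB97M-V/def2-TZVP//B3LYP-D3(BJ)/def2-SVP in the gas phase: the exo meta path, -30.2 kcal/mol, and the endo para path, -30.1 kcal/mol, and the endo meta path, -30.0 kcal/mol, and the exo para path, -29.9 kcal/mol, about the same.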